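Here is the step on the board: `[C@]12(C(=O)[C:3]([C@@H](C1)C(C=C2)=O)=[CH2:1])C(=O)Nc1ccc(Br)cc1F.C[CH:8]C>>N(c1c(cc(Br)cc1)F)C([C@@]12C=CC(=O)[C@H](C2)[C:3]([CH2:1][CH:8](C)C)C1=O)=O`. One bond has to be made, C1-C8, and none has to break; C1-C3 becomes a single bond. The step is an addition of a carbon radical to the methylene end of an alkene that bears a carbonyl group.

Let us read the neighbours of the reacting atoms. C8 is the radical centre on the left, and it carries two methyl groups and one hydrogen. C1 carries two hydrogens and is joined to C3. C3 belongs to the ring, with a carbonyl carbon on one side and a ring carbon bearing one hydrogen on the other. Beyond that carbonyl stands the bridgehead carbon with the amide group and its bromo-fluoro aryl ring. On the right, the radical centre is drawn on C3.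

So we have some questions to put. How far apart are C1 and C8 in the transition state? How long is C1-C3 there, set beside the reactant and the product? How large is the barrier, and where does the step end?

The optimised structures give C1-C8 at 2.48 Å at the transition state and a C1-C8 distance of 1.55 Å at the product end. Beside them we put a C1-C3 distance of 1.32 Å at the reactant end of the path, a C1-C3 distance of 1.34 Å in the transition structure and a C1-C3 distance of 1.48 Å at the product end.

Now we turn to the energies, and we fix one convention for them: energies are gas-phase electronic energy, measured from the complex of both partners. OrbMol v2 (a neural network potential) supplied both geometries and energies. For the height of the climb, the calculation gives a barrier of 4.7 kcal/mol. For the step as a whole, we write down a reaction energy of -30.7 kcal/mol, between the path's two minima. Only one starting conformer and arrangement of the partners was followed. The potential approximates ωB97M-V in def2-TZVPD.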